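Notes to self on one step. On the ring of `COC(=O)[C:5]1=[C:6](OC(C)C)[O:9][C:8](=[O:10])[C:4]1=[O:1]`, C5 bears a methyl ester group and C6 bears an isopropoxy group, with the ring oxygen O9 as its other neighbour besides C5. The right-hand side of the drawing has `COC(=O)[C:5]([C:6](OC(C)C)=[O:9])=[C:4]=[O:1]` and `[C-:8]#[O+:10]`. As drawn, from left to right, this step is a loss of carbon monoxide from a furan-2,3-dione to an alpha-oxoketene.

The ring of the reactant has five members: four carbons and one oxygen, none of them carrying hydrogen. O9 is bonded to C8, a carbonyl carbon with O10 on it. C8 is bonded to C4, a second carbonyl carbon with O1 on it, and C4 is also bonded to C5. C5-C6 is drawn as a double bond, the only one inside the ring.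

Two bonds break: O9-C8 and C8-C4. Both belong to C8, which takes O10 with it and leaves as carbon monoxide, the other product. That small molecule is drawn with a triple bond between C8 and O10, a formal minus charge on C8 and a formal plus charge on O10. No new bond joins atoms that were apart on the left.

The larger product is an open chain with no ring in it. O9-C6 rises to a double bond, and C6 is now the carbonyl carbon of an isopropyl ester group. C5-C6 drops to a single bond. C4-C5 rises to a double bond. C4 now has two double bonds, one to C5 and one to O1: this is the ketene unit. C5, at its substituted end, carries the methyl ester group and the isopropyl ester group.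

One set of geometries, optimised at B3LYP-D3(BJ)/def2-SVP, serves both levels; the energies are electronic, in the gas phase; each reaction energy is taken between the separate, relaxed molecules of the two sides. For this step the calculation gives a reaction energy of 6.8 kcal/mol at B3LYP/def2-SVP and of 9.9 kcal/mol at B3LYP-D3(BJ)/def2-SVP: a shift of +3.1 kcal/mol. In this class, with 350 steps counted, the median shift is +3.0 kcal/mol, with eight of ten between +2.6 kcal/mol and +3.2 kcal/mol; this step is among those counted and lies inside that span. Given a further step of the class, its reaction energy at B3LYP/def2-SVP plus 3.0 kcal/mol stands for the one at B3LYP-D3(BJ)/def2-SVP, allowing 0.4 kcal/mol, that span's farthest reach from its median; the margin is on the shift between the two levels alone, not on how accurate either level is. Worked on this step, 6.8 kcal/mol plus 3.0 kcal/mol makes 9.8 kcal/mol; the calculation at B3LYP-D3(BJ)/def2-SVP has 9.9 kcal/mol; 0.1 kcal/mol apart, inside the margin.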